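`C1CCC(/[CH:5]=[CH:6]\[CH2:2][O:4][CH:9]=[CH2:8])C1>>C1CCC([C@H:5]([CH2:8][CH:9]=[O:4])[CH:6]=[CH2:2])C1`

`N#CC/[CH:5]=[CH:6]\[CH2:2][O:4][CH:9]=[CH2:8]>>N#CC[C@@H:5]([CH2:8][CH:9]=[O:4])[CH:6]=[CH2:2]`

The two reactions shown share their class: either one, taken from left to right as drawn, is a Claisen-type [3,3]-sigmatropic rearrangement of an allyl vinyl or allyl aryl ether, sulfide or amine.

The cyclopentyl member and the cyanomethyl member share a chain of six labelled atoms, C5, C6, C2, O4, C9 and C8, and the same changes of bonds along it. On the left-hand side of each stands an allyl vinyl ether: O4 is bonded to C9, which carries a double bond to the terminal carbon C8, and to the methylene carbon C2, which is attached to the double bond C6-C5. On the right-hand side of each stands an aldehyde, with O4 as the carbonyl oxygen on C9; the methylene carbon C8 links C9 to C5, and C5 bears a vinyl group made of C6 and C2. The new bond is C8-C5, and O4-C2 is lost. C9-O4 rises to a double bond, as does C2-C6. C8-C9 drops to a single bond, as does C6-C5. The one group that is changed sits on C5 on both sides, an atom whose bonds change: a cyclopentyl ring in the cyclopentyl member, a cyanomethyl group in the cyanomethyl member. In the cyanomethyl group, a methylene carbon is bonded to C5 and carries the cyano group, one carbon away from C5.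

In the solvent model no structure is relaxed again: reactants and products stand as optimised in the gas phase; which member has the lower, that is the more negative, reaction energy is said only for differences above 1.0 kcal/mol; right-hand side less left-hand side, taken between the reactant and the product, each at its lowest located minimum: that is either member's reaction energy; the reaction energies compared are electronic ones, from the single level B3LYP-D3(BJ)/def2-SVP. In the gas phase, -16.1 kcal/mol is computed as the reaction energy of the cyclopentyl member, -19.4 kcal/mol as that of the cyanomethyl member; the difference comes to 3.3 kcal/mol, and the lower value belongs to the cyanomethyl member. For the reaction energy in a conductor-like polarizable continuum model of acetonitrile the calculation returns -17.3 kcal/mol for the cyclopentyl member and -19.9 kcal/mol for the cyanomethyl member; the two differ by 2.6 kcal/mol, with the cyanomethyl member the lower. The difference, the cyanomethyl member's reaction energy less the cyclopentyl member's, is itself a reaction energy: that of a formal exchange, the cyanomethyl member's reaction run forwards and the cyclopentyl member's run backwards. The shifts from the gas phase to the conductor-like model of acetonitrile are -1.2 kcal/mol (the cyclopentyl member) and -0.5 kcal/mol (the cyanomethyl member); the difference reads -3.3 kcal/mol in the gas phase and -2.6 kcal/mol in the conductor-like model of acetonitrile and so changes by 0.7 kcal/mol. The count for this class covers 1,477 pairs built from 1,515 reactions: one reaction energy shifts by 1.1 kcal/mol and a pair's difference by 0.5 kcal/mol (median sizes); in eight pairs out of ten the difference changes by 1.1 kcal/mol at most; 1,083 pairs can be ranked in the gas phase, and in the conductor-like model of acetonitrile the ranking is unchanged in 952, reversed in none and lost, as too close, in 131; this pair was itself counted. If a further pair from the class is to be judged, the difference in the gas phase serves as the estimate in the conductor-like model of acetonitrile, to within 1.1 kcal/mol eight times out of ten; the ranking is kept in 952 of 1,083 ranked pairs; single reaction energies are shifted at least twice as much, 1.1 kcal/mol against 0.5 kcal/mol in the median; the 1.1 kcal/mol reflects how the differences scatter, not how accurate the continuum model is. The rule, applied to this pair, misses by 0.7 kcal/mol, within the 1.1 kcal/mol allowed; the cyanomethyl member stays the lower member, in the gas phase and in the conductor-like model of acetonitrile.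

How often such an estimate holds was counted on some computed cases of the class; for further cases it may hold less often.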